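How high is the barrier in `CC[N+:8](=[CH2:2])[O-:4].CC(=O)N(C)C[C:6]#[CH:1]>>CC[N:8]1[CH2:2][C:6](CN(C)C(C)=O)=[CH:1][O:4]1`, and what does the transition state look like?

On first sight of these structures the forecaster thought that the triple bond would be stiffer to add to than an alkene. Let us read the drawing alongside that thought, one molecule at a time. The step drawn here, read from left to right, is a 1,3-dipolar cycloaddition of a nitrone to an alkyne. Partner A is `[CH2:2]=[N+:8]([O-:4])CC`, which bears C2, O4 and N8, and partner B is `[CH:1]#[C:6]CN(C)C(C)=O`, which bears C1 and C6. In partner A, C2 is a methylene end joined by a double bond to N8. That nitrogen carries the positive charge and an ethyl group, and it is also bonded to O4, which carries the negative charge. In partner B, C6 and C1 share the triple bond. C1 is the terminal carbon with its hydrogen, and C6 carries a methylene group leading to an amide nitrogen. Two bonds form: C2-C6 and O4-C1. They close a ring of five atoms, made up of C2, C6, C1, O4 and N8. In the drawn product C2-N8 drops to a single bond, and C6-C1 drops to a double bond.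

Now back to the forecaster and the height of the climb. It expected the small nitrone and the open end of the alkyne to keep the barrier from being excessive. It assumed that the pair would pay a further entropic cost as it tightened from the complex. For the lengths, the forecaster judged that both forming bonds would lie in the usual range. It expected C2-C6 to be shorter than O4-C1 at the transition state. It reasoned that a nearly neutral alkyne and an unperturbed nitrone would favour the carbon-carbon bond. It thought that the open terminal carbon C1 would keep the difference from being drastic. For the look of the transition state, the forecaster pictured both forming bonds as still long and the alkyne as only modestly bent. It concluded that the transition state would be central.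

Now to the calculation, with one convention settled at the start: unless the sentence names something else, read every energy as free energy (harmonic, 1 M) at ωB97M-V/def2-TZVP on geometries from B3LYP-D3(BJ)/def2-SVP in the gas phase and every barrier as measured from the complex of the two partners. The path runs in one stage. Take the energy in pieces, beginning with what it costs to reshape each molecule. The electronic distortion energy of partner A at B3LYP-D3(BJ)/def2-SVP in the gas phase, 12.4 kcal/mol, and that of partner B, 11.4 kcal/mol, are about the same. The contact between the reshaped molecules shows an electronic interaction energy of -18.5 kcal/mol between the two distorted partners at the transition state at B3LYP-D3(BJ)/def2-SVP in the gas phase. Seen from the separated molecules, the calculation arrives at a barrier that comes to 5.2 kcal/mol above the separated molecules, in electronic energy at B3LYP-D3(BJ)/def2-SVP in the gas phase. The number the question asks for is a barrier that comes to 22.8 kcal/mol above the complex of the two partners, in free energy (harmonic, 1 M) at ωB97M-V/def2-TZVP//B3LYP-D3(BJ)/def2-SVP in the gas phase. The blind forecast of 25.0 kcal/mol for the barrier in free energy (harmonic, 1 M) above the complex of the two partners at ωB97M-V/def2-TZVP//B3LYP-D3(BJ)/def2-SVP in the gas phase was 2.2 kcal/mol too high. Past the saddle point, the path ends with a -37.0 kcal/mol reaction energy between the minima at the two ends of the path, in free energy (harmonic, 1 M) at ωB97M-V/def2-TZVP//B3LYP-D3(BJ)/def2-SVP in the gas phase. Across the frontier orbitals, the gap from the HOMO of partner A to the LUMO of partner B at B3LYP-D3(BJ)/def2-SVP, 6.6 eV, is larger than the gap from the HOMO of partner B to the LUMO of partner A at B3LYP-D3(BJ)/def2-SVP, 6.1 eV.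

Next, the geometry of the saddle point itself. The optimised structure has C2-C6 measuring 2.15 Å at the transition state. The forecast of 2.22 Å for C2-C6 was 0.07 Å too long, which counts as a hit. On the oxygen side the same structure has O4-C1 measuring 2.11 Å. The forecast of 2.40 Å for O4-C1 was 0.29 Å too long. For the finished ring, the path ends with C2-C6 measuring 1.51 Å at the product end of the path and O4-C1 measuring 1.36 Å.

One note on the scale before we go on: the bond orders are of Wiberg's kind, in the IAO basis and the charges are IAO charges, at B3LYP-D3(BJ)/def2-SVP. The bond order of C2-C6 at the transition state, 0.36, and that of O4-C1, 0.33, are about the same. The other bonds of the ring carry a bond order of 1.39 for C2-N8 at the transition state, a bond order of 2.47 for C6-C1 and a bond order of 1.23 for N8-O4. In the charges, partner A has given up 0.05 e of charge at the transition state, and partner B has taken up 0.05 e of charge at the transition state. C2-C6 stands at 36% of its change in bond order at the transition state, and O4-C1 stands at 30% of its change in bond order. On average the two forming bonds stand at 33% of their change in bond order. The blind forecast that the transition state would be central does not hold: the transition state is early.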